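The reactant end of the path is the complex of two molecules, `CC(=O)OC1=CC=C(C)CC1` and `C=C`, and every bond in it stands as drawn on the left of the reaction: `CC(=O)O[C:13]1=[CH:11][CH:1]=[C:8](C)[CH2:6][CH2:4]1.[CH2:7]=[CH2:5]>>CC(=O)O[c:13]1[cH:11][cH:1][c:8](C)[cH:6][cH:4]1.[CH3:7][CH3:5]`.

As drawn, from left to right, this step is a transfer of two hydrogens from a dihydroarene to an alkene, drawn as one step.

The dihydroarene is a six-membered ring, which runs C13, C11, C1, C8, C6, C4 and back to C13. C13 carries the ester group through its oxygen and is double-bonded to C11. C1 is double-bonded to C8, and C8 carries the methyl group. C6 and C4 are the two saturated ring atoms, joined by a single bond, and each holds two hydrogens, of which one moves: H6 on C6 and H4 on C4. The alkene consists of C7 and C5, joined by a double bond, with two hydrogens on each.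

On the right of the reaction stand the benzene ring of `CC(=O)O[c:13]1[cH:11][cH:1][c:8](C)[cH:6][cH:4]1`, with the ester group and the methyl group in their old places, and `[CH3:7][CH3:5]`. H6 has moved from C6 to C7, and H4 from C4 to C5. Two bonds form, H6-C7 and H4-C5, and two break, H6-C6 and C4-H4. C7-C5 drops to a single bond.

That leaves open how high the path climbs, where on it the transition state lies, and whether these four bonds change together or one after the other.

Throughout, energies are given in electronic energy at B3LYP-D3(BJ)/def2-SVP in the gas phase and a barrier is counted from the complex of the two partners, unless something else is named. Likewise, charges are IAO charges and bond orders are Wiberg bond orders in the IAO basis.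

The atoms to watch on the climb are H6 and H4 and the four carbons around them. 25% of the way along the stretch of the path in which the bonds change, the electronic energy at B3LYP-D3(BJ)/def2-SVP in the gas phase lies 16.0 kcal/mol above the complex of the two partners; H6-C7 measures 1.78 Å (bond order 0.09), H4-C5 measures 1.78 Å (0.09), H6-C6 measures 1.11 Å (0.84), C4-H4 measures 1.11 Å (0.83).

Where does the transition state lie? The transition state is reached at 53% of the stretch of the path in which the bonds change.

How far have the bond changes come there? Judged by how far the bond changes have come at the transition state, 42% on average (under 40% early, over 60% late), the transition state is central; the per cent of the stretch says where it lies on the way, which is another measure.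

How high is this saddle point? In the calculation the climb comes to a 27.6 kcal/mol barrier at B3LYP-D3(BJ)/def2-SVP in the gas phase, in electronic energy, above the complex of the two partners. Beside it stands a 37.1 kcal/mol barrier at ωB97M-V/def2-TZVP//B3LYP-D3(BJ)/def2-SVP in the gas phase, in electronic energy, above the complex of the two partners.

Do H6-C7 and H4-C5 change one after the other, and do H6-C6 and C4-H4? Along the path H4-C5 and H6-C7 change together, and along the path H6-C6 and C4-H4 change together.

Which of the two new bonds has come further at the saddle point? At the transition state, H6-C7 and H4-C5 are about equally far along.

And which of the two old bonds? At the transition state, H6-C6 and C4-H4 are about equally far along.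

The path has a single stage.

The atoms to look at next are again H6 and H4, now seen from C7 and C5. 99% of the way along the stretch of the path in which the bonds change, the electronic energy at B3LYP-D3(BJ)/def2-SVP in the gas phase lies 18.2 kcal/mol below the complex of the two partners; H6-C7 measures 1.09 Å (bond order 0.92), H4-C5 measures 1.09 Å (0.91), H6-C6 measures 1.87 Å (0.05), C4-H4 measures 1.87 Å (0.05).

From the point at 99% of that stretch the energy has 21.3 kcal/mol yet to fall to the minimum at the product end of the path.

The calculation gives a -39.5 kcal/mol reaction energy at B3LYP-D3(BJ)/def2-SVP in the gas phase, in electronic energy, between the minima at the two ends of the path.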